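The reaction `C[O:6][C@@H:9](C)/[CH:3]=[C:8](/C)O>>C[O:6][C@@:8](C)(O)/[CH:3]=[CH:9]/C` asks for one new bond and one broken bond: C8-O6 forms and C9-O6 breaks. The oxygen O6, with its methyl group, thus passes from C9 to C8. The carbon chain answers with a shift of its double bond: C8-C3 drops to a single bond and C9-C3 rises to a double bond. In the reactant, C9 carries a methyl group, a hydrogen and O6, while C8 carries a methyl group and a hydroxyl group. In the product, C8 carries those two groups and O6 as well, and C9 carries a methyl group and a hydrogen. The stereocentre stands at C9 in the reactant and at C8 in the product. At the saddle point the reacting atoms O6, C9, C3 and C8 form a ring of four atoms. This saddle point and the minima on both sides were optimised at B3LYP-D3(BJ)/def2-SVP, and every other level is a single point on those geometries. How high is the barrier at the level of the optimisation? What do the other two levels give for the same saddle point? What reaction energy belongs to each level, and by how much does each level shift the barrier?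

The level is B3LYP-D3(BJ)/def2-SVP in the gas phase and the energies are given in electronic energy, unless something else is named; a barrier is counted from the minimum at the reactant end of the path. For this four-membered saddle point the calculation finds a barrier of 57.1 kcal/mol in electronic energy above the minimum at the reactant end of the path at B3LYP-D3(BJ)/def2-SVP in the gas phase. The first single point brings a barrier of 57.8 kcal/mol in electronic energy above the minimum at the reactant end of the path at B3LYP/def2-SVP//B3LYP-D3(BJ)/def2-SVP in the gas phase. With a change of both functional and basis set, the second single point brings a barrier of 62.2 kcal/mol in electronic energy above the minimum at the reactant end of the path at ωB97M-V/def2-TZVP//B3LYP-D3(BJ)/def2-SVP in the gas phase.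

Now the two ends of the path. The optimised minima yield a -3.5 kcal/mol reaction energy in electronic energy between the minima at the two ends of the path at B3LYP-D3(BJ)/def2-SVP in the gas phase. The first single point on these minima comes to a -3.1 kcal/mol reaction energy in electronic energy between the minima at the two ends of the path at B3LYP/def2-SVP//B3LYP-D3(BJ)/def2-SVP in the gas phase. The second comes to a -3.8 kcal/mol reaction energy in electronic energy between the minima at the two ends of the path at ωB97M-V/def2-TZVP//B3LYP-D3(BJ)/def2-SVP in the gas phase.

What remains is the size of each shift in the barrier. At B3LYP-D3(BJ)/def2-SVP, in electronic energy, the D3(BJ) dispersion term moves the barrier, counted from the minimum at the reactant end of the path, by 0.7 kcal/mol, which counts as about the same. For the second single point, in electronic energy in the gas phase, the change from B3LYP-D3(BJ)/def2-SVP to ωB97M-V/def2-TZVP//B3LYP-D3(BJ)/def2-SVP raises the barrier, counted from the minimum at the reactant end of the path, by 5.1 kcal/mol.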